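`Cl[C:7]1=[CH:3][C@H:5](c2ccccc2)[N:4]=[N:2][CH2:1]1`

A phenyl ring and one hydrogen sit on C5, and C5 is bonded to N4. On the other side of the nitrogen-nitrogen double bond, C1 is a methylene carbon bonded to N2. Next to C1 stands C7, which carries a chlorine atom and a double bond to C3. C3 carries one hydrogen and links C7 to C5. The ring of the reactant has six members, four carbons and two nitrogens. The two carbons that hold the nitrogens differ as drawn: one bears a phenyl ring, the other only hydrogens.

The step as drawn is `Cl[C:7]1=[CH:3][C@H:5](c2ccccc2)[N:4]=[N:2][CH2:1]1>>Cl[C:7](/[CH:3]=[CH:5]\c1ccccc1)=[CH2:1].[N:4]#[N:2]`.

As drawn, from left to right, this step is a retro-Diels-Alder loss of dinitrogen from a 3,6-dihydropyridazine to a diene.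

Setting the two sides against each other gives the changes. C5-N4 breaks, and C1-N2 breaks. C5-C3 rises to a double bond, and C7-C1 rises to a double bond. C3-C7 drops to a single bond. N2-N4 rises to a triple bond, and the two nitrogens leave as a free molecule. The chlorine stays on C7 and the phenyl ring stays on C5. The four carbons remain joined in the order C1, C7, C3, C5, with C1 now a terminal methylene.

What would one expect from these structures? The forecaster reasoned that the step would run through one transition state in a single stage, with no intermediate on the way. The phenyl group on C5 should stabilize a loosening of C5-N4 by delocalization into the ring. The methylene C1 would have only the developing C7-C1 double bond for support. The forecaster concluded that C5-N4 would change before C1-N2. The forecaster pictured C1-N2 finishing its rupture on the way down, within one continuous descent. The forecaster argued that the release of free dinitrogen would make the step strongly exothermic and that the transition state should come early. It reasoned that the forming nitrogen triple bond would gain much of its strength while the carbon-nitrogen bonds were only partly stretched. It expected a barrier somewhat reduced by the phenyl help.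

The path itself comes next, from the reactant end onward. Unless something else is named, an energy here is an electronic energy at B3LYP-D3(BJ)/def2-SVP in the gas phase, and a barrier is counted from the minimum at the reactant end of the path. The bond orders are of Wiberg's kind, in the IAO basis.

What do the two carbon-nitrogen bonds look like on the way up? At 24% of the stretch of the path in which the bonds change the electronic energy at B3LYP-D3(BJ)/def2-SVP in the gas phase is 8.9 kcal/mol above the minimum at the reactant end of the path, with C5-N4 at 1.88 Å (bond order 0.60), C1-N2 at 1.66 Å (0.76).

Where along this stretch is the top of the climb? The transition state lies at 31% of the stretch of the path in which the bonds change.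

How high is that saddle point? The calculation gives a barrier in electronic energy above the minimum at the reactant end of the path at B3LYP-D3(BJ)/def2-SVP in the gas phase that comes to 9.5 kcal/mol. Beside it stands a barrier in electronic energy above the minimum at the reactant end of the path at ωB97M-V/def2-TZVP//B3LYP-D3(BJ)/def2-SVP in the gas phase that comes to 13.7 kcal/mol. On the height: the blind forecast of 24.0 kcal/mol for the barrier in electronic energy above the minimum at the reactant end of the path at B3LYP-D3(BJ)/def2-SVP in the gas phase was 14.5 kcal/mol too high. For the place of the saddle point on the path, the blind forecast that the transition state would be early holds: judged by how far the bond changes have come, the transition state is early.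

Does the path hold one climb or several? The forecast that the path would run in one stage holds: the path has a single stage.

Do the two carbon-nitrogen bonds change together or one after the other? The midpoint of each change is the place to look. C5-N4 reaches half of its change at 34% of the stretch of the path in which the bonds change. C1-N2 reaches half of its change at 43% of that stretch. The blind forecast that C5-N4 would change before C1-N2 along the path has the numbers leaning in its favor: they put C5-N4 ahead, though not by enough on every measure for a firm call.

What is left of the two carbon-nitrogen bonds on the far side of the saddle point? At 74% of the stretch of the path in which the bonds change the electronic energy at B3LYP-D3(BJ)/def2-SVP in the gas phase is 9.9 kcal/mol below the minimum at the reactant end of the path, with C5-N4 at 2.32 Å (bond order 0.11), C1-N2 at 2.21 Å (0.14).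

At 74% of that stretch the path is not yet at its end: the energy there lies 24.1 kcal/mol above the minimum at the product end of the path. The step has a -34.0 kcal/mol reaction energy in electronic energy between the minima at the two ends of the path at B3LYP-D3(BJ)/def2-SVP in the gas phase.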